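Here is the step you have in front of you, with its labels: `Cn1c(CC(=O)O)cc([S@:9]([CH2:8][CH:3]=[CH2:2])=[O:6])c1C(=O)c1ccc(F)cc1>>Cn1c(CC(=O)O)cc([S:9][O:6][CH2:2][CH:3]=[CH2:8])c1C(=O)c1ccc(F)cc1`. What did the forecaster think of at once on seeing these structures? It thought of a concerted thermal shift through a cyclic transition state. We ran OrbMol v2, a neural network potential.

You can check the bookkeeping in the drawing. C2-O6 forms and C8-S9 breaks. C3-C8 rises to a double bond, C2-C3 drops to a single bond, and S9-O6 drops to a single bond. The sulfur sits on a pyrrole ring that also carries an acyl group, a methyl group on nitrogen and a carboxylic acid side chain.

So how high should the barrier be? The forecaster reasoned that the shift needs no charge separation beyond what the sulfinyl group carries. It expected the pyrrole ring to lower the barrier slightly, since the ring could conjugate with the sulfur of the product. The forecaster thought that the acyl group could stabilise that sulfur too. It reasoned that a contact between the sulfinyl group and the neighbouring ketone could stabilise the reactant and work against that gain.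

And the forming and breaking bonds? The forecaster reasoned that C8-S9 would be strongly stretched at the transition state, since sulfur bonds are long and soft. It expected C2-O6 to stand well above its final length there.

Now for what the calculation says. As drawn, the step is a [2,3]-sigmatropic shift of an allyl sulfoxide. Before any energy, one thing to keep in mind: numbers mean electronic energy, gas phase, with barriers from the minimum at the reactant end of the path, where nothing else is named.

How high is the step, then? The calculation arrives at a barrier of 25.4 kcal/mol. Only one starting conformer was followed. The blind forecast of 21.0 kcal/mol for the barrier turned out 4.4 kcal/mol too low. Next comes a reaction energy that comes to -2.4 kcal/mol between the minima at the two ends of the path. One correction fitted to DFT is in the numbers, the saddle point lowered by three tenths of a kcal/mol.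

What does the transition state look like? Bond orders are Wiberg's, from GFN2-xTB. The saddle point shows C8-S9 with a bond order of 0.36 at the transition state and C2-O6 with a bond order of 0.37. Beside these two stand S9-O6 with a bond order of 1.57, C3-C8 with a bond order of 1.50 and C2-C3 with a bond order of 1.43.

Look now at the bond that breaks. The optimised structures have C8-S9 at 1.83 Å at the reactant end of the path and C8-S9 at 2.39 Å at the transition state. The forecast of 2.35 Å for C8-S9 turned out 0.04 Å too short, which counts as a hit.

Now for the bond that forms. The product has C2-O6 at 1.43 Å at the product end of the path, and the saddle point has C2-O6 at 1.96 Å at the transition state. The forecast of 2.08 Å for C2-O6 turned out 0.12 Å too long, which counts as a hit. The potential's model is ωB97M-V/def2-TZVPD. The sign of the gas-phase reaction energy is no guide to solution, where an allylic sulfoxide is as a rule favoured over its sulfenate, though less so with an electron-poor ring on sulfur.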